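A: Look at the drawing: `C[N:7](CC(=O)N)Cc1ccc(cc1)OCc1cccc(Cl)c1.C([CH2:1][Br:5])=C>>C=C[CH2:1][N@+:7](C)(CC(N)=O)Cc1ccc(OCc2cccc(Cl)c2)cc1.[Br-:5]`. In the substrate N7 carries three carbon groups: a methyl group, a methylene bearing the amide group, and a benzylic methylene on the ring with the ether oxygen. In the allyl bromide C1 carries Br5 and the vinyl group.

B: And on the right of the arrow?

A: N7 has four carbon groups and a formal positive charge, and Br5 stands alone as bromide. N7-C1 forms and C1-Br5 breaks.

B: What do we call that?

A: What happens here is an SN2 attack on an alkyl halide by a tertiary amine.

B: Then what is open is the height. How high is the saddle point, in which kind of energy, and counted from what?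

A: Take the bare case. For the numbers, barriers start from the separated molecules, as gas-phase electronic energy, unless said otherwise. Behind both energies and geometries stands OrbMol v2, which is a neural network potential. The step has a barrier of 23.0 kcal/mol, in electronic energy, above the isolated molecules. The path was followed from one starting conformer.

B: What happens on the move to free energy?

A: Free energy (Grimme's treatment of low modes, 298 K, 1 atm) in place of electronic energy lifts the barrier from the separated molecules by 15.9 kcal/mol. The step then has a barrier of 38.9 kcal/mol, in free energy, above the separated molecules.

B: What is that treatment of low modes?

A: Each vibration's entropy is placed between that of a harmonic oscillator and that of a free rotor, the softer vibrations lying closer to the rotor, while zero-point energy and enthalpy stay harmonic.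

B: Back to the count. Where else can it begin, for two partners?

A: The other count gives a barrier of 30.4 kcal/mol, in electronic energy, above the complex of the two partners. From the partners' complex the electronic barrier is 7.4 kcal/mol higher than from the isolated molecules.

B: And that count in free energy?

A: In free energy the computation returns a barrier of 32.8 kcal/mol, in free energy, above the two partners' complex. The potential was trained to match ωB97M-V/def2-TZVPD.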